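`C=[C:1]1[O:5][C:9](=O)[C@:6]1(C)c1ccco1>>C=[C:1]=[O:5].C[C:6](c1ccco1)=[C:9]=O`

`C=[C:1]1[O:5][C:9](=O)[C@:6]1(C)c1ccccn1>>C=[C:1]=[O:5].C[C:6](c1ccccn1)=[C:9]=O`

Each of the two reactions drawn here, read from left to right, is a [2+2] cycloreversion of a 4-alkylidene beta-lactone to two ketenes.

One group separates the two structures: the 2-furyl member has a 2-furyl group on C6, and the 2-pyridyl member has a 2-pyridyl group on that atom. The 2-furyl group is a five-membered ring holding one oxygen, joined through the carbon next to that oxygen. The 2-pyridyl group is a six-membered ring holding one nitrogen, joined through the carbon next to that nitrogen. Each reactant is a four-membered ring of C1, O5, C9 and C6. C1 carries an exocyclic methylene group, C9 is a carbonyl carbon, and C6 also carries a methyl group. In both members C6-C1 breaks and C9-O5 breaks, and no new bond forms between atoms that were apart. The varied group stands directly on C6, one end of the breaking bond C6-C1. O5-C1 rises to a double bond, which gives ketene, the product common to both members. C6-C9 rises to a double bond in the other product, a ketene with the methyl group and the varied group on C6, and C9 keeps its carbonyl oxygen.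

Gaps of 1.0 kcal/mol or less are left uncalled; either member's barrier starts from the reactant at its lowest located minimum; the energies at both levels rest on the geometries optimised at B3LYP-D3(BJ)/def2-SVP; the barriers are told in electronic energy, in the gas phase.

The barriers at B3LYP-D3(BJ)/def2-SVP are 47.4 kcal/mol for the 2-furyl member and 48.2 kcal/mol for the 2-pyridyl member; the gap, 0.8 kcal/mol, is too close to call.

For the 2-furyl member the barrier at B3LYP-D3(BJ)/def2-TZVP is 43.3 kcal/mol, for the 2-pyridyl member it is 44.5 kcal/mol: the two lie 1.2 kcal/mol apart, and the 2-furyl member has the lower barrier.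

The barriers move by -4.1 kcal/mol for the 2-furyl member and by -3.7 kcal/mol for the 2-pyridyl member between B3LYP-D3(BJ)/def2-SVP and B3LYP-D3(BJ)/def2-TZVP; the 2-pyridyl member's barrier less the 2-furyl member's makes a gap of +0.8 kcal/mol before the change and of +1.2 kcal/mol after, a move of 0.4 kcal/mol.

Over 39 counted pairs, made of 40 reactions of this class, a single barrier moves by a median of 4.1 kcal/mol, the gap of a pair by a median of 0.3 kcal/mol, signs left aside; eight of ten gaps keep within 0.6 kcal/mol; where the gap is called at B3LYP-D3(BJ)/def2-SVP, in 25 pairs, the order holds at B3LYP-D3(BJ)/def2-TZVP in 25, turns in none and is too close to call in none; this pair is one of those counted.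

When a further pair of the class is taken up, the gap at B3LYP-D3(BJ)/def2-SVP carries over to B3LYP-D3(BJ)/def2-TZVP as it is, within 0.6 kcal/mol in eight cases of ten; a single barrier is another matter: its median move, 4.1 kcal/mol, is at least twice the gap's, 0.3 kcal/mol; none of these numbers says how accurate either level is.

This pair's own move of the gap, 0.4 kcal/mol, lies within the 0.6 kcal/mol of eight in ten; too close to call at B3LYP-D3(BJ)/def2-SVP, the pair's order is called at B3LYP-D3(BJ)/def2-TZVP: the 2-furyl member has the lower barrier.

How often such an estimate holds was counted on some computed cases of the class; for further cases it may hold less often.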